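Notes to self, groups as drawn. The diazo compound `COC(=O)[C:7](C#N)=[N+:5]=[N-:6]` has two groups on C7 besides the diazo unit: a methyl ester group and a cyano group. C7 bears no hydrogen. As drawn, C7 is double-bonded to N5, which has the formal plus charge, and N5 is double-bonded to the terminal N6, which has the formal minus charge. The alkyne `OC[C:9]#[CH:2]` has a triple bond between C9 and C2. C9 is the internal carbon and bears a hydroxymethyl group; C2 is the terminal carbon and bears one hydrogen. The hydroxyl group sits on the methylene carbon next to C9 and has no labelled atom in it.

The whole step as drawn: `COC(=O)[C:7](C#N)=[N+:5]=[N-:6].OC[C:9]#[CH:2]>>COC(=O)[C@:7]1(C#N)[N:5]=[N:6][CH:2]=[C:9]1CO`. The step drawn here, read from left to right, is a 1,3-dipolar cycloaddition of a diazo compound to an alkyne.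

Two bonds form, each joining one atom of the diazo compound to one atom of the alkyne. C7-C9 is a new carbon-carbon bond between the diazo carbon and the substituted alkyne carbon. N6-C2 is a new nitrogen-carbon bond between the terminal nitrogen and the terminal alkyne carbon. C7-N5 drops to a single bond. C9-C2 is drawn triple in the alkyne and double in the product. N5-N6 is drawn double on both sides. No bond breaks as drawn. At the transition state, C7, N5, N6, C2 and C9 are the reacting atoms, in a ring of five atoms, and the ester carbonyl group is s-cis to the C7-N5 bond.

The product `COC(=O)[C@:7]1(C#N)[N:5]=[N:6][CH:2]=[C:9]1CO` has a new five-membered ring. C7 now bears the ester group, the cyano group, N5 and C9, and is drawn as a stereocentre with one configuration. C9 bears the hydroxymethyl group, and C2 bears its hydrogen.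

Counted from the separated molecules: electronic energies, gas phase, geometries from B3LYP-D3(BJ)/def2-SVP throughout. The barrier of this step: 12.5 kcal/mol at B3LYP-D3(BJ)/def2-SVP; 19.5 kcal/mol at ωB97M-V/def2-TZVP; the move, +7.0 kcal/mol. Its class, 226 steps computed alike, has a median of +3.7 kcal/mol for that change, with eight of ten from +2.8 kcal/mol to +6.4 kcal/mol: this step lies over the upper end of that span. What to allow for on a next step of this class computed alike: 2.7 kcal/mol around the barrier at B3LYP-D3(BJ)/def2-SVP with the class's median added, as in eight of ten or more of these steps. For this step the sum did not come within the allowance: 16.2 kcal/mol, 3.3 kcal/mol from its barrier at ωB97M-V/def2-TZVP.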